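Look first at the drawn reaction: `C1CC(=C(C(C)(C)C1)/[CH:3]=[CH:2]/C(=O)/C=C/c1ccc(-n2cncn2)cc1)C.[CH:7]1=[CH:8]C[CH:4]=[CH:1]1>>C1C(=C(C(CC1)(C)C)[C@@H:3]1[C@H:4]2[CH:1]=[CH:7][C@@H:8]([C@H:2]1C(=O)/C=C/c1ccc(cc1)-n1cncn1)C2)C`. The substrate on the left is a ketone with an alkene arm on each side of its carbonyl carbon. C2 is the alkene carbon bonded to the carbonyl carbon, and C3 is bonded to a ring alkene carbon. In the cyclopentadiene, C4-C1 and C7-C8 are the double bonds, and C1-C7 is the single bond between them. Now compare the product. C3-C4 and C2-C8 are new bonds. C3-C2 turns into a single bond, C4-C1 drops to a single bond, C7-C8 becomes a single bond, and C1-C7 turns into a double bond. The drawing shows a Diels-Alder reaction.

What would you predict from those drawings? The forecaster had the structures, the changing bonds, the method and what was asked, and no number. The forecaster pictured both new bonds forming in one step, though unequally. The forecaster reasoned that the carbonyl group would polarise the alkene and make C3 the electrophilic end. It expected C3-C4 to be shorter than C2-C8 at the transition state. The forecaster argued that the ring alkene on C3 would donate electron density into the enone and reduce the electrophilicity of C3. The forecaster judged that this donation would narrow the gap between the two lengths.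

And the barrier? The forecaster expected it to exceed that of a simple unsubstituted enone with cyclopentadiene. It reasoned that the alkene is disubstituted and that its extended conjugation would be partly lost at the saddle point. It judged the neutral ketone to be only a moderate activator without a Lewis acid. The forecaster also assumed that the attraction between the bound partners would be partly given up, at further cost.

Now you can test all of that. The geometries and energies were taken from a neural network potential named OrbMol v2. The potential approximates ωB97M-V/def2-TZVPD. Energies and geometries both carry a correction from a small network trained on similar steps at the potential's target DFT level. One convention comes before any energy: the scale is gas-phase electronic energy, from the complex of the two partners. How high is the step? Here the reactants face a barrier that comes to 26.2 kcal/mol. The blind guess of 19.0 kcal/mol for the barrier turned out 7.2 kcal/mol too low. What about the energy balance of the step? For that you have a -13.6 kcal/mol reaction energy between the path's two minima. A single arrangement and conformer of the partners was followed, and a lower one is not ruled out.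

Next, what does the saddle point look like? Charges and Wiberg bond orders stem from GFN2-xTB. The two forming bonds show a bond order of 0.39 for C3-C4 at the saddle and a bond order of 0.25 for C2-C8. The alkene bond of the substrate comes out with a bond order of 1.38 for C3-C2. Within the cyclopentadiene you find a bond order of 1.42 for C4-C1, a bond order of 1.50 for C7-C8 and a bond order of 1.40 for C1-C7. And where has the charge gone? The substrate has taken up electron density at the transition state, and the cyclopentadiene has given up electron density at the transition state.

Finally, the distances. For scale, take the finished bonds, with C3-C4 of length 1.58 Å at the end of the path and a C2-C8 distance of 1.58 Å in the path's last minimum. Now turn to the saddle point. Its computed structure has a C3-C4 length of 2.08 Å at the saddle point. The forecast of 2.15 Å for C3-C4 ended up 0.07 Å too long. What of the other forming bond? That one stands at a C2-C8 distance of 2.34 Å at the saddle point. The forecast of 2.37 Å for C2-C8 was 0.03 Å too long. The carbonyl group on the alkene lies under the diene (endo), and the other approach is not told here.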